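Start with what sits around the reacting atoms in the imide `C#[C:8][C:4](=O)[NH:5][C:1](C)=O`: N5 stands between two carbonyl carbons and bears a hydrogen, C4 carries its carbonyl oxygen and the alkyne carbon C8, and C1 carries its carbonyl oxygen and a methyl group. The reaction as drawn is `C#[C:8][C:4](=O)[NH:5][C:1](C)=O>>C#[C:8][C:1](C)=O.O=[C:4]=[NH:5]`. In this step, as in every member of its class, a carbon-carbon bond forms, a carbon-carbon bond breaks, a carbon-nitrogen bond breaks and a carbon-nitrogen single bond becomes a double bond; the members are steps that start from one molecule, all from two public data sets and recomputed here. Of a structure only the changing bonds, and which of them have an atom in common, decide on membership; 10 non-hydrogen atoms is the largest member's size.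

The imide comes apart into a ketone with an alkyne on its carbonyl carbon and isocyanic acid. In the imide, C1 and C8 are linked through the chain of C4 and N5. C4-C8 breaks, which parts the alkyne from the carbonyl carbon C4. N5-C1 breaks, which parts the acetyl group from nitrogen. C1-C8 forms as the new carbon-carbon bond. N5-C4 rises to a double bond. At the saddle point the reacting atoms C1, C8, C4 and N5 form a ring of four atoms. In the ketone, C1 now bears C8 where it bore nitrogen. In the acid, C4 bears N5 and its oxygen alone, with a double bond to each, and N5 bears C4 and a hydrogen.

One level throughout, B3LYP-D3(BJ)/def2-SVP, gas phase, geometries and harmonic frequencies included; in this class one molecule passes through the saddle point; each barrier is taken from the minimum at the reactant end of the path. Vibrations keep half a quantum each even at absolute zero: the zero-point energy; its change on the way to the saddle point goes into the barrier. -3.4 kcal/mol: that is the correction of this step, whose barrier is 68.1 kcal/mol in electronic energy and 64.7 kcal/mol with zero-point energy. Among 151 steps of this class the correction runs from -4.2 kcal/mol to -2.4 kcal/mol in four cases of five, with -3.2 kcal/mol as its median; the step told here lies inside that range. With 3.2 kcal/mol taken off, the electronic barrier met the barrier with zero-point energy within 1.0 kcal/mol in at least four of five counted steps; the same serves for a further step of the class. The rule's answer for this step is 64.9 kcal/mol, the calculated barrier 64.7 kcal/mol; they part by 0.2 kcal/mol: inside the margin.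

How often such an estimate holds was counted on some computed cases of the class; for further cases it may hold less often.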